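`CC(=O)[C@@H:3](C)[CH2:6][N+:7](C)(C)[O-:2]`

What becomes of the bonds H3-C3, C6-N7 and H3-O2 in `CC(=O)[C@@H:3](C)[CH2:6][N+:7](C)(C)[O-:2]>>CC(=O)[C:3](C)=[CH2:6].C[N:7](C)[OH:2]`?

As drawn, from left to right, this step is a Cope elimination.

Let us take the bonds in turn. H3-C3 breaks and C6-N7 breaks, while H3-O2 forms as a new bond. H3 passes from C3 to O2. C3-C6 rises to a double bond.

Now the molecules. On the left stands a single molecule, `CC(=O)[C@@H:3](C)[CH2:6][N+:7](C)(C)[O-:2]`. It is an amine oxide: N7 bears two methyl groups, C6 and O2, with a formal positive charge on N7 and a formal negative charge on O2. C6 is a methylene group between N7 and C3. C3 is a stereocentre as drawn, and it bears H3, a methyl group, C6 and an acetyl group, whose carbonyl carbon is bonded directly to C3.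

On the right stand two neutral molecules. The first, `[CH2:6]=[C:3](C)C(C)=O`, is a ketone with a methylene end: C6 is that end, and C3 bears the methyl group and the acetyl group and is no stereocentre. The second, `C[N:7](C)[OH:2]`, is dimethylhydroxylamine, with a neutral N7 bonded to O2 and the former H3 on O2 as a hydroxyl group.

Reaction energies are differences between the separate, relaxed molecules of the two sides; the comparison is of electronic energies in the gas phase; the geometries come from B3LYP-D3(BJ)/def2-SVP and stay the same at both levels.

At B3LYP-D3(BJ)/def2-SVP this step's reaction energy is 4.8 kcal/mol; at B3LYP-D3(BJ)/def2-TZVP it is 1.5 kcal/mol; the shift is -3.3 kcal/mol.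

In this class, with 61 steps counted, the shift has a median of -3.0 kcal/mol, eight of ten from -4.3 kcal/mol to -2.0 kcal/mol; among those counted, this step lies inside that span.

As to a further step of the class, the reaction energy at B3LYP-D3(BJ)/def2-TZVP is estimated as the one at B3LYP-D3(BJ)/def2-SVP less 3.0 kcal/mol, allowing 1.3 kcal/mol, that span's farthest reach from its median; the margin tells how well the one level can stand in for the other in this class, not how accurate either is.

On this step: 4.8 kcal/mol less 3.0 kcal/mol gives 1.8 kcal/mol; the value computed at B3LYP-D3(BJ)/def2-TZVP is 1.5 kcal/mol; the difference, 0.3 kcal/mol, is inside the margin.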